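In `C[S:7]c1ccoc1.Fc1cc(F)cc([C:9](=[O:5])[O:2][OH:3])c1>>C[S@@:7](c1ccoc1)=[O:3].Fc1cc(F)cc([C:9]([OH:5])=[O:2])c1`, the bonds to be made are S7-O3 and H3-O5, and the bonds to be broken are O3-H3 and O3-O2. As drawn, from left to right, this step is an oxidation of a sulfide or thiophene at sulfur by a peracid.

The sulfide, `C[S:7]c1ccoc1`, is a furan: a five-membered ring of four carbons and one oxygen. Its sulfur atom, S7, bears a methyl group and is attached to a ring carbon that has no bond to the ring oxygen. As drawn, S7 has two bonds, both to carbon. The peracid, `[O:5]=[C:9]([O:2][OH:3])c1cc(F)cc(F)c1`, is built on a benzene ring with two fluorine atoms, each meta to the ring carbon that bears C9. C9 holds O5 by a double bond and O2 by a single bond. O2 is linked to O3, and O3 bears H3, so the reacting chain runs from C9 through O2 and O3 to H3.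

O3 is the atom that passes to sulfur: O3-O2 breaks, O3-H3 breaks, and S7-O3 is the new bond. H3 passes to O5, and H3-O5 forms in the same step. Around C9, C9-O5 drops to a single bond and O2-C9 rises to a double bond, so the two oxygens on C9 exchange their roles. The sulfur product, `C[S@:7](=[O:3])c1ccoc1`, is a sulfoxide: S7 now bears O3 beside the methyl group and the furan carbon, and it is drawn as a stereocentre of one configuration. The other product, `[O:2]=[C:9]([OH:5])c1cc(F)cc(F)c1`, is a carboxylic acid with O2 as its doubly bonded oxygen and the former H3 on O5. The furan ring, the benzene ring and both fluorine atoms keep the bonds they have as drawn.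

The geometries come from B3LYP-D3(BJ)/def2-SVP; the barriers, electronic energies in the gas phase, count from the separated molecules. -3.6 kcal/mol: by so much this step's barrier moves from M06-2X/def2-TZVP, 16.6 kcal/mol, to ωB97M-V/def2-TZVP, 13.0 kcal/mol. Eight of ten of the 68 steps of its class computed alike show a move between -3.6 kcal/mol and -2.9 kcal/mol, with a median of -3.1 kcal/mol: this step lies at the lower edge of that span. What to allow for on a next step of this class computed alike: 0.5 kcal/mol around the barrier at M06-2X/def2-TZVP with the class's median added, as in eight of ten or more of these steps. For this step the sum is 13.5 kcal/mol and the barrier at ωB97M-V/def2-TZVP 13.0 kcal/mol: 0.5 kcal/mol apart, within the allowance; with nothing added the two barriers lie 3.6 kcal/mol apart; this step is one of the 68 steps counted.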